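Look at `C=C[C@H:1]([O:7][CH:3]=[CH2:8])[CH:4]=[CH2:9]` and see what sits where. C1 carries three things: the oxygen O7, the vinyl group C4-C9, and a second vinyl group that has no label. O7 is also bonded to C3, which is doubly bonded to C8. Count along from C8 through C3, O7, C1 and C4 to C9 and you have six atoms. What must happen to reach `C=C/[CH:1]=[CH:4]\[CH2:9][CH2:8][CH:3]=[O:7]`? C8-C9 forms and O7-C1 breaks. C3-O7 rises to a double bond, and so does C1-C4. C8-C3 drops to a single bond, and so does C4-C9. The saddle point treated here holds the six reacting atoms in a boat.

What would you expect from the structures alone? The forecaster reasoned that the unlabelled vinyl group on C1 would delocalise the allyl-like character growing at that carbon, which should bring the barrier down against the unsubstituted parent ether. It reasoned that the boat, with its two fragments eclipsed, would push the barrier back up. For the reaction energy, the forecaster expected a clear release from trading a vinyl ether for a carbonyl group and a new carbon-carbon single bond. It thought the new conjugated diene would add to that release, while the cis double bond should cost a small part of it.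

Now you need a convention: barriers are counted from the reactant at its lowest located minimum; unless something else is named they are given in electronic energy, in the gas phase, at M06-2X/def2-TZVP//B3LYP-D3(BJ)/def2-SVP. At this level the climb comes out as a barrier of 36.6 kcal/mol. On that number, the forecast of 32.0 kcal/mol for the barrier came out 4.6 kcal/mol too low. For the two sides the calculation gives a reaction energy of -19.3 kcal/mol between the separate, relaxed molecules of the two sides at M06-2X/def2-TZVP, and the forecast of -20.0 kcal/mol for the reaction energy came out 0.7 kcal/mol too low, which counts as a hit.

Is that the only barrier you can quote? Take the kinds of energy in turn. Zero-point energy is the vibrational energy that a molecule keeps even at absolute zero. At this level going from electronic energy to electronic energy with zero-point energy lowers the barrier by 1.5 kcal/mol. Enthalpy adds the thermal energy of translation, rotation and vibration. Here going from electronic energy to enthalpy lowers the barrier by 1.7 kcal/mol. Free energy adds a further term that depends on temperature and on the concentration chosen as standard. The calculation gives a barrier of 35.7 kcal/mol in free energy (harmonic, 1 M) above the reactant at its lowest located minimum at M06-2X/def2-TZVP//B3LYP-D3(BJ)/def2-SVP in the gas phase.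

From where do you count? A second starting point gives a barrier of 34.0 kcal/mol in electronic energy above the minimum at the reactant end of the path at M06-2X/def2-TZVP//B3LYP-D3(BJ)/def2-SVP in the gas phase.

Which level do you quote? Keeping the geometry fixed, the same saddle point gives a barrier in electronic energy above the reactant at its lowest located minimum of 27.3 kcal/mol at B3LYP-D3(BJ)/def2-SVP, 38.7 kcal/mol at M06-2X/def2-SVP, 31.4 kcal/mol at PBE0-D3(BJ)/def2-SVP, 37.5 kcal/mol at ωB97M-V/def2-SVP and 36.6 kcal/mol at M06-2X/def2-TZVP.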